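On seeing `N#C[CH2:9][NH:7][CH:5]=[O:4]` and `[H]/[N:7]=[CH:5]/[O:4][CH2:9]C#N` side by side, the forecaster thought of a shift of the cyanomethyl group from the amide nitrogen to the carbonyl oxygen within one molecule. The drawn structures allow that reading. C9 is bonded to N7 on the left and to O4 on the right, and C5 links the two heteroatoms throughout. N7-C9 breaks and O4-C9 forms. C5-N7 rises to a double bond, and O4-C5 drops to a single bond. The reacting atoms O4, C5, N7 and C9 close a ring of four atoms at the transition state.

The forecaster reasoned that passing a saturated carbon between two heteroatoms through so small a ring would be geometrically and electronically awkward. It expected the angle at C9 to be unsuited to a substitution of either kind, and it thought that the lone pairs on nitrogen and oxygen would point in unhelpful directions. The migration should therefore be very costly, in the forecaster's view. The forecaster assumed that C9 would take on partial negative charge in the transition state, and it expected the neighbouring cyano group to steady that charge. The forecaster concluded that this help would bring the barrier somewhat below that of a plain methyl shift. The forecaster judged the imidate to be less stable than the amide, so it expected an uphill step with a late transition state. The forecaster expected the forming bond to be somewhat shorter than the breaking one in such a transition state. Both partial bonds were expected to be tight within the four-membered arrangement.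

The geometry of the saddle point comes next. The migrating carbon starts with N7-C9 at 1.45 Å at the reactant end of the path and ends with O4-C9 at 1.42 Å at the product end of the path. Between these two, the calculation gives 2.11 Å for O4-C9 and 2.18 Å for N7-C9 at the transition state. For what follows on electron distribution, the charges are IAO charges and the bond orders are of Wiberg's kind, in the IAO basis, at B3LYP-D3(BJ)/def2-SVP. The calculation gives O4-C9 with a bond order of 0.38 at the transition state and N7-C9 with a bond order of 0.39. Within the amide backbone it finds C5-N7 with a bond order of 1.59 and O4-C5 with a bond order of 1.41. On the degree of change, O4-C9 has made 39% of its change in bond order, while N7-C9 has made 61% of its change in bond order. On average the two forming and breaking bonds stand at 50% of their change in bond order. As for the course of the rearrangement, the path has a single stage.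

The forecaster's argument about the cyano group rested on the charge at the migrating carbon. The calculation assigns a charge of -0.17 e on C9 at the reactant end of the path and a charge of -0.13 e on C9 at the transition state. For the nitrogen that releases the group it gives a charge of -0.32 e on N7 at the reactant end of the path and a charge of -0.46 e on N7 at the transition state.

The energies remain. As a convention, energies are given in electronic energy at ωB97M-V/def2-TZVP//B3LYP-D3(BJ)/def2-SVP in the gas phase, unless something else is named, and a barrier is counted from the minimum at the reactant end of the path. The calculation gives a reaction energy of 16.9 kcal/mol in electronic energy between the minima at the two ends of the path at ωB97M-V/def2-TZVP//B3LYP-D3(BJ)/def2-SVP in the gas phase. For the climb to the four-membered saddle point it gives a 74.1 kcal/mol barrier in electronic energy above the minimum at the reactant end of the path at ωB97M-V/def2-TZVP//B3LYP-D3(BJ)/def2-SVP in the gas phase.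

The guesses can now be taken one by one. On the height of the climb, the blind forecast of 61.0 kcal/mol for the barrier in electronic energy above the minimum at the reactant end of the path at ωB97M-V/def2-TZVP//B3LYP-D3(BJ)/def2-SVP in the gas phase came out 13.1 kcal/mol too low. On the bond to oxygen, the blind forecast of 1.95 Å for O4-C9 at the transition state came out 0.16 Å too short. On the bond to nitrogen, the forecast of 2.02 Å for N7-C9 came out 0.16 Å too short. On where the saddle point lies along the path, the blind forecast that the transition state would be late does not hold: the saddle point is central.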